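`C[Si](C)(C)O[C@@H:5]1[CH:3]=[CH:9][CH2:1][S:4]1(=O)=O`

What sits on the atoms that will react? C5 carries one hydrogen and the trimethylsiloxy group, and it is bonded to S4 and to C3. C1 is a methylene carbon, bonded to S4 and to C9. S4 carries two oxo oxygens, and C3 and C9 are joined by a double bond. The reactant is `C[Si](C)(C)O[C@@H:5]1[CH:3]=[CH:9][CH2:1][S:4]1(=O)=O`, a ring of five atoms.

Which bonds must change? C5-S4 breaks and C1-S4 breaks, and S4 leaves as sulfur dioxide, `O=S=O`. C5-C3 rises to a double bond, C9-C1 rises to a double bond, and C3-C9 drops to a single bond. What remains is the open chain `C=C/C=C\O[Si](C)(C)C`. The drawing says which bonds change, and it is silent on when they change, what that costs, and where along the way the summit stands. A sceptic has four things to ask, then, and each has an answer that somebody could try to reason out beforehand.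

Does the change run in one passage? The forecaster reasoned that the step would be a thermally allowed pericyclic extrusion, the reverse of adding sulfur dioxide to a diene. The forecaster expected one stage, since breaking one bond alone would leave an open chain much less stable than the concerted route.

Which bond goes first, if there is an order at all? The forecaster reasoned that the oxygen on C5 would weaken C5-S4 relative to the bond from the methylene carbon C1. C5-S4 should then break ahead of C1-S4.

How high is the climb? The forecaster reasoned from simple relatives of this ring and expected the oxygen on C5 to lower their barrier by weakening the leading bond.

Where does the summit lie? The forecaster judged the transition state to be central, with both bonds stretched.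

Each of these claims needs a number, and each number needs its terms. Throughout, energies are given in electronic energy at B3LYP-D3(BJ)/def2-SVP in the gas phase, unless something else is named, and a barrier is counted from the minimum at the reactant end of the path. Likewise, the bond orders are of Wiberg's kind, in the IAO basis and the charges are IAO charges.

The shape of the path comes up for inspection now. The blind forecast that the path would run in one stage holds: the path runs in one stage.

Where on that path is the summit? The transition state lies at 46% of the stretch of the path in which the bonds change. The two carbon-sulfur bonds are what to look at there. 46% into the stretch of the path in which the bonds change, the electronic energy at B3LYP-D3(BJ)/def2-SVP in the gas phase stands at 14.4 kcal/mol above the minimum at the reactant end of the path; C5-S4 is 2.45 Å long (bond order 0.28), C1-S4 is 2.08 Å long (0.52).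

How much does it cost to get there? The calculation gives a barrier of 14.4 kcal/mol in electronic energy above the minimum at the reactant end of the path at B3LYP-D3(BJ)/def2-SVP in the gas phase. Right beside it stands a barrier of 28.4 kcal/mol in electronic energy above the minimum at the reactant end of the path at ωB97M-V/def2-TZVP//B3LYP-D3(BJ)/def2-SVP in the gas phase. The blind forecast of 30.0 kcal/mol for the barrier in electronic energy above the minimum at the reactant end of the path at B3LYP-D3(BJ)/def2-SVP in the gas phase was 15.6 kcal/mol too high.

And the place of the summit, judged by the bonds? The blind forecast that the transition state would be central holds: judged by how far the bond changes have come, the transition state is central.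

Do the two carbon-sulfur bonds go one after the other? What has to be known is where each of them passes the midpoint of its change. C5-S4 reaches half of its change at 39% of the stretch of the path in which the bonds change, and C1-S4 reaches half of its change at 57% of that stretch. The blind forecast that C5-S4 would change before C1-S4 along the path has the numbers leaning in its favour: they put C5-S4 ahead, though not by enough on every measure for a firm call.

One question remains on the way down to the products: what is left of the two carbon-sulfur bonds beyond the summit? 76% into the stretch of the path in which the bonds change, the electronic energy at B3LYP-D3(BJ)/def2-SVP in the gas phase stands at 7.1 kcal/mol above the minimum at the reactant end of the path; C5-S4 is 2.73 Å long (bond order 0.08), C1-S4 is 2.40 Å long (0.22).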